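As drawn, the diene `[CH2:3]=[CH:4][CH:6]=[CH2:5]` carries only hydrogen on its four carbons: C3 and C5 are the methylene ends, C4 and C6 the inner carbons. The alkene partner `[CH2:7]=[CH:1]C(=O)OC` has a methyl ester group on C1, while C7 is an unsubstituted methylene end. The labelled reaction is `[CH2:3]=[CH:4][CH:6]=[CH2:5].COC(=O)[CH:1]=[CH2:7]>>COC(=O)[C@H:1]1[CH2:5][CH:6]=[CH:4][CH2:3][CH2:7]1`. Two bonds form, C3-C7 and C5-C1, and with them the product `COC(=O)[C@H:1]1[CH2:5][CH:6]=[CH:4][CH2:3][CH2:7]1` acquires a cyclohexene ring in which the ester-bearing C1 has become a stereocentre. Within the diene, C3-C4 drops to a single bond, C6-C5 drops to a single bond, and C4-C6 rises to a double bond. In the alkene partner, C7-C1 drops to a single bond.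

At the saddle point the reacting atoms form a ring of six atoms; the diene is s-cis and the approach is exo. This saddle point and the minima on both sides of it were optimised at B3LYP-D3(BJ)/def2-SVP in the gas phase, and every other level discussed below is a single point on those geometries.

What remains open is a matter of numbers. How high is the barrier at the level of the geometries? What does each of the other levels make of the same step, and what does each assign to the reaction energy? A convention is needed to begin with: barriers are counted from the separated molecules; unless something else is named they are given in electronic energy, in the gas phase, at B3LYP-D3(BJ)/def2-SVP.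

The optimisation level itself yields a barrier of 10.9 kcal/mol in electronic energy above the separated molecules at B3LYP-D3(BJ)/def2-SVP in the gas phase. Keeping the basis set of the geometries, the next level in line returns a barrier of 8.9 kcal/mol in electronic energy above the separated molecules at PBE0-D3(BJ)/def2-SVP//B3LYP-D3(BJ)/def2-SVP in the gas phase. With the other basis set the result is a barrier of 11.2 kcal/mol in electronic energy above the separated molecules at PBE0-D3(BJ)/def2-TZVP//B3LYP-D3(BJ)/def2-SVP in the gas phase. Two further single points complete the set. One of them has a barrier of 15.9 kcal/mol in electronic energy above the separated molecules at M06-2X/def2-TZVP//B3LYP-D3(BJ)/def2-SVP in the gas phase. The other has a barrier of 17.9 kcal/mol in electronic energy above the separated molecules at ωB97X-D/def2-TZVP//B3LYP-D3(BJ)/def2-SVP in the gas phase.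

The reaction energies are taken in the same order. The calculation finds a -46.0 kcal/mol reaction energy in electronic energy between the separate, relaxed molecules of the two sides at B3LYP-D3(BJ)/def2-SVP in the gas phase. Next come a -56.6 kcal/mol reaction energy in electronic energy between the separate, relaxed molecules of the two sides at PBE0-D3(BJ)/def2-SVP//B3LYP-D3(BJ)/def2-SVP in the gas phase and a -50.3 kcal/mol reaction energy in electronic energy between the separate, relaxed molecules of the two sides at PBE0-D3(BJ)/def2-TZVP//B3LYP-D3(BJ)/def2-SVP in the gas phase. The remaining two entries are a -45.1 kcal/mol reaction energy in electronic energy between the separate, relaxed molecules of the two sides at M06-2X/def2-TZVP//B3LYP-D3(BJ)/def2-SVP in the gas phase and a -46.5 kcal/mol reaction energy in electronic energy between the separate, relaxed molecules of the two sides at ωB97X-D/def2-TZVP//B3LYP-D3(BJ)/def2-SVP in the gas phase.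

The shifts of the barrier against the level of the geometries can now be stated one by one. Set against B3LYP-D3(BJ)/def2-SVP, PBE0-D3(BJ)/def2-SVP//B3LYP-D3(BJ)/def2-SVP lowers the barrier, counted from the separated molecules, by 1.9 kcal/mol, both in electronic energy in the gas phase. Set against B3LYP-D3(BJ)/def2-SVP, PBE0-D3(BJ)/def2-TZVP//B3LYP-D3(BJ)/def2-SVP moves the barrier, counted from the separated molecules, by 0.3 kcal/mol, which counts as about the same, both in electronic energy in the gas phase. Set against B3LYP-D3(BJ)/def2-SVP, M06-2X/def2-TZVP//B3LYP-D3(BJ)/def2-SVP raises the barrier, counted from the separated molecules, by 5.1 kcal/mol, both in electronic energy in the gas phase. Set against B3LYP-D3(BJ)/def2-SVP, ωB97X-D/def2-TZVP//B3LYP-D3(BJ)/def2-SVP raises the barrier, counted from the separated molecules, by 7.1 kcal/mol, both in electronic energy in the gas phase.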